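In `COc1cc[c:9]([N:8]=[N+:5]=[N-:1])[n:2]c1>>COc1cc[c:9]2[n:8][n:5][n:1][n:2]2c1`, the one bond to be made is N2-N1, and no bond has to be broken. What is N2? It is the ring nitrogen bonded to C9, and C9 carries the azide chain of N8, N5 and N1. The end of that chain reaches back to the ring nitrogen, so a new five-membered ring closes, fused to the six-membered ring with the methoxy group. C9-N8 and N5-N1 both stay in place, and the calculation has their bond orders changing: up for C9-N8, down for N5-N1. The step drawn here, read from left to right, is an azide-tetrazole ring closure.

The saddle point and the minima on both sides were optimised at B3LYP-D3(BJ)/def2-SVP, and every other level you meet today is a single point on those geometries. So what are your questions? How high is the barrier, how far does its number differ from level to level, and where do the two sides of the step lie?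

One convention comes in here: barriers are counted from the reactant at its lowest located minimum; unless something else is named they are given in electronic energy, in the gas phase, at B3LYP-D3(BJ)/def2-SVP. Start at the geometry's own level, where the calculation has a barrier of 20.8 kcal/mol in electronic energy above the reactant at its lowest located minimum at B3LYP-D3(BJ)/def2-SVP in the gas phase. Now take the other levels one by one. The next basis set brings a barrier of 18.0 kcal/mol in electronic energy above the reactant at its lowest located minimum at B3LYP-D3(BJ)/6-31G(d)//B3LYP-D3(BJ)/def2-SVP in the gas phase. The third gives a barrier of 20.7 kcal/mol in electronic energy above the reactant at its lowest located minimum at B3LYP-D3(BJ)/def2-TZVP//B3LYP-D3(BJ)/def2-SVP in the gas phase. Turn to the next name among the functionals, and you read a barrier of 21.3 kcal/mol in electronic energy above the reactant at its lowest located minimum at M06-2X/6-31G(d)//B3LYP-D3(BJ)/def2-SVP in the gas phase. Its partner in basis set has a barrier of 22.6 kcal/mol in electronic energy above the reactant at its lowest located minimum at M06-2X/6-311+G(d,p)//B3LYP-D3(BJ)/def2-SVP in the gas phase. The last name on your list brings a barrier of 21.1 kcal/mol in electronic energy above the reactant at its lowest located minimum at ωB97X-D/6-311+G(d,p)//B3LYP-D3(BJ)/def2-SVP in the gas phase.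

And the two sides of the step? Take the levels in that same order. You begin with a reaction energy of 0.9 kcal/mol in electronic energy between the separate, relaxed molecules of the two sides at B3LYP-D3(BJ)/def2-SVP in the gas phase. Next stands a reaction energy of -2.4 kcal/mol in electronic energy between the separate, relaxed molecules of the two sides at B3LYP-D3(BJ)/6-31G(d)//B3LYP-D3(BJ)/def2-SVP in the gas phase. After it you find a reaction energy of 0.9 kcal/mol in electronic energy between the separate, relaxed molecules of the two sides at B3LYP-D3(BJ)/def2-TZVP//B3LYP-D3(BJ)/def2-SVP in the gas phase. The following level has a reaction energy of -5.5 kcal/mol in electronic energy between the separate, relaxed molecules of the two sides at M06-2X/6-31G(d)//B3LYP-D3(BJ)/def2-SVP in the gas phase. Then comes a reaction energy of -3.1 kcal/mol in electronic energy between the separate, relaxed molecules of the two sides at M06-2X/6-311+G(d,p)//B3LYP-D3(BJ)/def2-SVP in the gas phase. The list closes with a reaction energy of -3.9 kcal/mol in electronic energy between the separate, relaxed molecules of the two sides at ωB97X-D/6-311+G(d,p)//B3LYP-D3(BJ)/def2-SVP in the gas phase.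

What separates each barrier from the one at the geometry's own level? Go through the list once more. Going from B3LYP-D3(BJ)/def2-SVP to B3LYP-D3(BJ)/6-31G(d)//B3LYP-D3(BJ)/def2-SVP, in electronic energy in the gas phase, lowers the barrier, counted from the reactant at its lowest located minimum, by 2.8 kcal/mol. Next, going from B3LYP-D3(BJ)/def2-SVP to B3LYP-D3(BJ)/def2-TZVP//B3LYP-D3(BJ)/def2-SVP, in electronic energy in the gas phase, moves the barrier, counted from the reactant at its lowest located minimum, by 0.1 kcal/mol, which counts as about the same. Then, going from B3LYP-D3(BJ)/def2-SVP to M06-2X/6-31G(d)//B3LYP-D3(BJ)/def2-SVP, in electronic energy in the gas phase, moves the barrier, counted from the reactant at its lowest located minimum, by 0.5 kcal/mol, which counts as about the same. Staying with that name, going from B3LYP-D3(BJ)/def2-SVP to M06-2X/6-311+G(d,p)//B3LYP-D3(BJ)/def2-SVP, in electronic energy in the gas phase, raises the barrier, counted from the reactant at its lowest located minimum, by 1.8 kcal/mol. Finally, going from B3LYP-D3(BJ)/def2-SVP to ωB97X-D/6-311+G(d,p)//B3LYP-D3(BJ)/def2-SVP, in electronic energy in the gas phase, moves the barrier, counted from the reactant at its lowest located minimum, by 0.3 kcal/mol, which counts as about the same.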